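`O=[S@:2]1[O:8][CH2:7][CH:4]=[CH:3][C@H:6]1C1CCCC1`

A cyclopentyl group sits on C6, the ring carbon bonded to sulfur, and C6 has the alkene carbon C3 as its other ring neighbour. Across the ring, the methylene carbon C7 carries the ring oxygen O8 and stands next to the second alkene carbon, C4. Sulfur, S2, lies between C6 and O8 and also carries a doubly bonded oxygen outside the ring. The step as drawn is `O=[S@:2]1[O:8][CH2:7][CH:4]=[CH:3][C@H:6]1C1CCCC1>>O=[S:2]=[O:8].C1CCC(/[CH:6]=[CH:3]/[CH:4]=[CH2:7])C1`. As drawn, from left to right, this step is a retro-hetero-Diels-Alder loss of sulfur dioxide from a sultine to a diene. Read off the two sides, C6-S2 and C7-O8 break, so the ring opens and S2 leaves with both of its oxygens. C6-C3 and C4-C7 each rise to a double bond, C3-C4 drops to a single bond, and O8-S2 rises to a double bond. The cyclopentyl group stays on C6, now an end of the diene. The transition state has the reacting atoms in a ring of six atoms, and it is endo.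

How high is the saddle point between these two ends? From which point is that height counted, and what becomes of it at other levels and in a solvent continuum? Unless something else is named, an energy here is an electronic energy at ωB97M-V/def2-TZVP on geometries from B3LYP-D3(BJ)/def2-SVP in the gas phase, and a barrier is counted from the reactant at its lowest located minimum. The step faces a barrier of 24.6 kcal/mol in electronic energy above the reactant at its lowest located minimum at ωB97M-V/def2-TZVP//B3LYP-D3(BJ)/def2-SVP in the gas phase.

The left side of the reaction holds one molecule, so the count starts from that molecule. The path itself offers a second starting point, its own end on the reactant side. The count from there yields a barrier of 24.6 kcal/mol in electronic energy above the minimum at the reactant end of the path at ωB97M-V/def2-TZVP//B3LYP-D3(BJ)/def2-SVP in the gas phase.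

The geometries can stay while the energy is evaluated anew. What does the same saddle point give across the levels at hand? The barrier in electronic energy above the reactant at its lowest located minimum in the gas phase, always with the saddle point and the minima on both sides as optimised at B3LYP-D3(BJ)/def2-SVP, comes to 20.3 kcal/mol at B3LYP-D3(BJ)/def2-SVP, 18.9 kcal/mol at B3LYP-D3(BJ)/6-31G(d), 27.1 kcal/mol at M06-2X/6-311+G(d,p), 28.9 kcal/mol at M06-2X/6-31G(d) and 24.6 kcal/mol at ωB97M-V/def2-TZVP. Each of these can be held against the level of the geometries. Set against B3LYP-D3(BJ)/def2-SVP, B3LYP-D3(BJ)/6-31G(d)//B3LYP-D3(BJ)/def2-SVP lowers the barrier, counted from the reactant at its lowest located minimum, by 1.4 kcal/mol, both in electronic energy in the gas phase. The two remaining levels share that reference. Set against B3LYP-D3(BJ)/def2-SVP, M06-2X/6-311+G(d,p)//B3LYP-D3(BJ)/def2-SVP raises the barrier, counted from the reactant at its lowest located minimum, by 6.8 kcal/mol, both in electronic energy in the gas phase, and set against B3LYP-D3(BJ)/def2-SVP, M06-2X/6-31G(d)//B3LYP-D3(BJ)/def2-SVP raises the barrier, counted from the reactant at its lowest located minimum, by 8.6 kcal/mol, both in electronic energy in the gas phase.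

What does a solvent continuum do to the saddle point? Going from the gas phase to the SMD (solvation model based on density) continuum model of acetonitrile at B3LYP-D3(BJ)/def2-SVP, in electronic energy, moves the barrier, counted from the reactant at its lowest located minimum, by 0.8 kcal/mol, which counts as about the same. The two continuum models of the second solvent come next. Going from the gas phase to a conductor-like polarizable continuum model of toluene at B3LYP-D3(BJ)/def2-SVP, in electronic energy, moves the barrier, counted from the reactant at its lowest located minimum, by 0.5 kcal/mol, which counts as about the same, and going from the gas phase to the SMD (solvation model based on density) continuum model of toluene at B3LYP-D3(BJ)/def2-SVP, in electronic energy, moves the barrier, counted from the reactant at its lowest located minimum, by 0.4 kcal/mol, which counts as about the same.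

Where does the step lead once sulfur dioxide and the diene have parted? The path closes with a reaction energy in electronic energy between the minima at the two ends of the path at B3LYP-D3(BJ)/def2-SVP in the gas phase that comes to 9.6 kcal/mol. It also has a reaction energy in electronic energy between the minima at the two ends of the path at ωB97M-V/def2-TZVP//B3LYP-D3(BJ)/def2-SVP in the gas phase that comes to 6.7 kcal/mol.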